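`c1ccc([C@H:2]([F:9])[CH2:5][SiH3:1])nc1>>[F:9][SiH3:1].c1ccc([CH:2]=[CH2:5])nc1`

`c1cc([C@@H:2]([F:9])[CH2:5][SiH3:1])ccn1>>[F:9][SiH3:1].c1cc([CH:2]=[CH2:5])ccn1`

Taken from left to right as drawn, each of the two reactions is a four-centre beta-elimination of a 2-substituted ethylsilane.

The 2-pyridyl member and the 4-pyridyl member share one frame: a two-carbon chain, C2 and C5, with a silyl group on C5 through Si1 and a fluorine, F9, on C2. The left-hand side of each reaction holds that one molecule, with a pyridyl ring on C2 as well. The right-hand side of each holds two molecules: fluorosilane, which contains Si1 and F9, and a vinylpyridine, whose vinyl group is made of C2 and C5. The bond changes are the same in both members. Si1-F9 is a new bond, and C5-C2 rises to a double bond. Si1-C5 and C2-F9 are lost. The one group that is changed is the pyridyl ring, and the change lies in where its nitrogen stands. The ring is bonded to C2 on both sides of each reaction, and C2 is an atom whose bonds change. In the 2-pyridyl member the nitrogen is a direct neighbour of the ring carbon bonded to C2. In the 4-pyridyl member the nitrogen stands opposite that ring carbon, with two ring carbons between them on either path round the ring.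

Lower means more negative or less positive, and a lower member is named only where the two differ by more than 1.0 kcal/mol; the structures of reactants and products were optimised once, at B3LYP-D3(BJ)/def2-SVP, and both levels use them; neither the kind of energy nor the medium changes: each number is an electronic reaction energy in the gas phase; for both members the reaction energy is taken between the separate, relaxed molecules of the two sides, right-hand side less left-hand side.

The 2-pyridyl member has a reaction energy of -7.3 kcal/mol at B3LYP-D3(BJ)/def2-SVP, the 4-pyridyl member one of -9.7 kcal/mol, so that the 4-pyridyl member lies 2.4 kcal/mol lower.

At ωB97M-V/def2-TZVP the 2-pyridyl member shows a reaction energy of -12.8 kcal/mol, the 4-pyridyl member one of -15.0 kcal/mol; the 4-pyridyl member's reaction energy is the lower of the two, by 2.2 kcal/mol.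

The difference, the 4-pyridyl member's reaction energy less the 2-pyridyl member's, is itself a reaction energy: that of a formal exchange, the 4-pyridyl member's reaction run forwards and the 2-pyridyl member's run backwards.

Putting ωB97M-V/def2-TZVP in place of B3LYP-D3(BJ)/def2-SVP shifts the 2-pyridyl member's reaction energy by -5.5 kcal/mol and the 4-pyridyl member's by -5.3 kcal/mol; with its sign, the difference is -2.4 kcal/mol before and -2.2 kcal/mol after the change, 0.2 kcal/mol apart.

The count for this class covers 188 pairs built from 147 reactions: the median sizes are 2.7 kcal/mol for the shift of a reaction energy and 0.6 kcal/mol for the change of a difference; in eight pairs out of ten the change stays at 1.6 kcal/mol or less; of 139 pairs with a lower member at B3LYP-D3(BJ)/def2-SVP, that member is still the lower at ωB97M-V/def2-TZVP in 126, the other one in 1, and the call is too close in 12; this pair was itself counted for the class.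

For a pair of the class that was not counted, carry the difference at B3LYP-D3(BJ)/def2-SVP over unchanged; eight times out of ten the difference at ωB97M-V/def2-TZVP lies within 1.6 kcal/mol of that; the ranking is kept in 126 of 139 ranked pairs; single reaction energies are shifted at least twice as much, 2.7 kcal/mol against 0.6 kcal/mol in the median; the counts compare one setting with the other and give no verdict on either level.

For this pair the rule is off by 0.2 kcal/mol, a miss within the 1.6 kcal/mol that covers eight pairs in ten; and the 4-pyridyl member keeps the lower reaction energy from B3LYP-D3(BJ)/def2-SVP to ωB97M-V/def2-TZVP.

How often such an estimate holds was counted on some computed cases of the class; for further cases it may hold less often.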